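I look at what sits on each end of the moving bond: `[c:7]1(cc2c(CCC2)c[cH:3]1)[NH:4][C:6](=[O:5])[c:1]1[cH:2]cccc1C(F)(F)F`. C6 holds O5 and a benzene ring at C1, and the ring carbon next to C1 carries a trifluoromethyl group. N4 holds H4 and C7, a carbon of a benzene ring fused to a saturated carbon ring. The moving part is C6-N4. What happens here is a rotation around the bond from carbon to nitrogen of an N-aryl amide. The numbers further on have one origin. OrbMol v2 (a neural network potential) produced geometries and energies.

The forecaster read the start as the usual trans secondary amide, with the fused aryl ring lying nearly coplanar with the amide and C7 on the side of O5. It judged the end form the less stable one, since that form pushed the aryl ring at C7 toward the ring on C1, which already stood well out of the amide plane because of its ortho trifluoromethyl group. It weighed the lost aryl conjugation and the repulsion between the two rings against some dispersion contact between them, and placed the end somewhat above the start. For the barrier it looked to the breaking of the nitrogen lone pair donation into the carbonyl. The aryl group on nitrogen competed for that lone pair and could still take it up at the saddle, which put the barrier below that of simple alkyl amides. The twisted benzoyl ring nudged the estimate slightly up, and the ortho crowding nudged it slightly down. At the saddle it pictured C6-N4 losing its double-bond character and lengthening.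

Now the calculation. The potential approximates ωB97M-V/def2-TZVPD. I take the geometry first. In the form it leaves C7 stands on the side of O5, and in the form it reaches H4 does. The torsion angle O5-C6-N4-H4 is about 180° in the form it leaves, 72° in the transition state and about 10° in the form it reaches. The dihedral angle O5-C6-N4-C7 passes from about 10° through -58° at the saddle to about 175°. At the saddle point C7 and H4 straddle the carbonyl plane and lean toward O5. I turn to the bond itself. C6-N4 runs from 1.36 Å in the form it leaves to 1.44 Å at the saddle and to 1.37 Å in the form it reaches. The guess for the axis at the transition state, 1.43 Å, was 0.01 Å too short. Nitrogen comes next. In the form it leaves the sum of the three bond angles at N4 is 360°, at the transition state about 340°, in the form it reaches 358°. Only one of the two ways over the top was computed. Then I check the neighbours. N4-C7 turns as well on the way. At the saddle point the departure from flat about N4-C7 comes to about 35°; it is about 0° in the form it leaves and about 55° in the form it reaches. The departure from flat about C6-C1 is about 55° in the form it leaves, about 40° in the transition structure and about 65° in the form it reaches. C6-C1 is 1.51 Å in the form it leaves, 1.50 Å in the transition state and 1.51 Å in the form it reaches. Energy comes last. Gas-phase electronic energy is meant, counted from the starting form. The profile gives a climb of 17.4 kcal/mol to the saddle point. A single initial conformer stands behind the barrier. It also holds a barrier of 15.7 kcal/mol for the way back. The second minimum sits 1.7 kcal/mol above the first. I settle the accounts. The guess of 15.0 kcal/mol for the barrier ended up 2.4 kcal/mol too low. For the end minus the start the guess stood at 3.0 kcal/mol, 1.3 kcal/mol too high.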